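Start with what sits on the reacting atoms. In `CC(=O)[N-:4][N+:8](C)=[CH2:1]` the methylene carbon C1 is doubly bonded to N8, which bears a formal positive charge and a methyl group. Next to N8 stands N4, formally negative and bonded to an acetyl group. In `CCO[C:3]#[CH:2]` the triple bond runs between C2, which carries only a hydrogen, and C3, which carries the ethoxy group.

Which bonds must change? C1-C2 forms and N4-C3 forms. C1-N8 drops to a single bond, and C2-C3 drops to a double bond. The product `CCO[C:3]1=[CH:2][CH2:1][N:8](C)[N:4]1C(C)=O` is a five-membered ring without formal charges, and the ethoxy group stays on the ring's double bond.

How high would one expect the climb to be? The forecaster reasoned that the acetyl group on N4 would bring down the empty orbital of the charged partner, so that the alkyne should pair well with it. It reasoned that C2 would be the nucleophilic end of the alkyne and would seek C1, while C3 should accept N4. The forecaster expected some charge to pass from the alkyne to its partner, and it thought that this would make the climb easier than for an unpolarised alkyne. It reasoned further that neither a desolvation cost nor an entropy penalty should enter.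

What of the energy of the whole step? The forecaster argued that pi bonds would be traded for two sigma bonds and that the charge separation would be quenched. It pictured an unstrained ring and expected a strongly favourable step.

An energy needs its convention: unless something else is named, an energy here is an electronic energy at ωB97M-V/def2-TZVP on geometries from B3LYP-D3(BJ)/def2-SVP in the gas phase, and a barrier is counted from the separated molecules.

For the climb to the saddle point, the calculation finds a 9.9 kcal/mol barrier in electronic energy above the separated molecules at ωB97M-V/def2-TZVP//B3LYP-D3(BJ)/def2-SVP in the gas phase. The blind forecast of 11.0 kcal/mol for the barrier in electronic energy above the separated molecules at ωB97M-V/def2-TZVP//B3LYP-D3(BJ)/def2-SVP in the gas phase came out 1.1 kcal/mol too high, which counts as a hit.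

On the other side of the saddle point lies the ring, with a reaction energy of -69.8 kcal/mol in electronic energy between the separate, relaxed molecules of the two sides at ωB97M-V/def2-TZVP//B3LYP-D3(BJ)/def2-SVP in the gas phase. As to that quantity, the blind forecast of -45.0 kcal/mol for the reaction energy in electronic energy between the separate, relaxed molecules of the two sides at ωB97M-V/def2-TZVP//B3LYP-D3(BJ)/def2-SVP in the gas phase came out 24.8 kcal/mol too high.

What does the same saddle point give at other levels? Keeping the structures of the saddle point and of the minima on both sides as B3LYP-D3(BJ)/def2-SVP gave them, the barrier in electronic energy above the separated molecules in the gas phase is 5.0 kcal/mol at B3LYP-D3(BJ)/def2-SVP, 3.5 kcal/mol at B3LYP-D3(BJ)/6-31G(d), 7.2 kcal/mol at M06-2X/6-31G(d), 9.1 kcal/mol at ωB97X-D/6-311+G(d,p) and 9.9 kcal/mol at ωB97M-V/def2-TZVP. Counted against the level of the geometry, going from B3LYP-D3(BJ)/def2-SVP to B3LYP-D3(BJ)/6-31G(d)//B3LYP-D3(BJ)/def2-SVP, in electronic energy in the gas phase, lowers the barrier, counted from the separated molecules, by 1.5 kcal/mol. With another functional, going from B3LYP-D3(BJ)/def2-SVP to M06-2X/6-31G(d)//B3LYP-D3(BJ)/def2-SVP, in electronic energy in the gas phase, raises the barrier, counted from the separated molecules, by 2.2 kcal/mol. Finally, going from B3LYP-D3(BJ)/def2-SVP to ωB97X-D/6-311+G(d,p)//B3LYP-D3(BJ)/def2-SVP, in electronic energy in the gas phase, raises the barrier, counted from the separated molecules, by 4.1 kcal/mol.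

What does a surrounding medium do to the climb? For acetonitrile, going from the gas phase to a conductor-like polarizable continuum model of acetonitrile at B3LYP-D3(BJ)/def2-SVP, in electronic energy, raises the barrier, counted from the separated molecules, by 1.3 kcal/mol, whereas going from the gas phase to the SMD (solvation model based on density) continuum model of acetonitrile at B3LYP-D3(BJ)/def2-SVP, in electronic energy, moves the barrier, counted from the separated molecules, by 0.8 kcal/mol, which counts as about the same. For toluene, going from the gas phase to a conductor-like polarizable continuum model of toluene at B3LYP-D3(BJ)/def2-SVP, in electronic energy, moves the barrier, counted from the separated molecules, by 0.8 kcal/mol, which counts as about the same, and going from the gas phase to the SMD (solvation model based on density) continuum model of toluene at B3LYP-D3(BJ)/def2-SVP, in electronic energy, moves the barrier, counted from the separated molecules, by 0.2 kcal/mol, which counts as about the same.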